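The alcohol `C#[C:1][CH:3](C)[OH:6]` has everything gathered around one carbon: C3 carries a methyl group, one hydrogen, the hydroxyl oxygen O6 and an ethynyl group, attached through its inner alkyne carbon C1. O6 bears H6. The partner `N=[C:5]=[NH:9]` is the parent carbodiimide: a central carbon, C5, double-bonded to two nitrogens that each carry one hydrogen, with N9 the labelled nitrogen. The step as drawn is `C#[C:1][CH:3](C)[OH:6].N=[C:5]=[NH:9]>>C[CH:3]=[O:6].[H]/N=[C:5](\[C:1]#C)[NH2:9]`. What is called its class here: steps of two public data sets, computed anew, whose bonds form, break and change in order between the same elements and in the same pattern as this one's.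

No atom has a formal charge as drawn, and neither molecule has a ring. Two molecules go in, two come out, and the carbon skeleton of the alcohol is split. C3-C1 breaks, and the ethynyl group leaves C3. C5-C1 forms, so the ethynyl group ends up on the central carbon of the carbodiimide. O6-H6 breaks. N9-H6 forms, so H6 passes from oxygen to nitrogen. C3-O6 rises to a double bond. C5-N9 drops to a single bond. The other carbon-nitrogen bond at C5 stays double, the alkyne stays a triple bond, and the methyl group and the hydrogen on C3 stay where they are. At the saddle point the reacting atoms form a ring of six atoms: C1, C3, O6, H6, N9 and C5, in that order around the ring.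

New on the product side: `C[CH:3]=[O:6]` is acetaldehyde, with C3 now an aldehyde carbon. `[H]/N=[C:5](/[NH2:9])[C:1]#C` is an amidine: C5 bears the ethynyl group through C1, the imine nitrogen, and N9 as an amino nitrogen holding the former H6 beside its original hydrogen.

Electronic energies in the gas phase, barriers from the separated molecules; both levels on geometries from B3LYP-D3(BJ)/def2-SVP. -5.9 kcal/mol: by so much this step's barrier moves from B3LYP/def2-SVP, 43.1 kcal/mol, to B3LYP-D3(BJ)/def2-SVP, 37.2 kcal/mol. Of its class 130 steps are computed alike: for them that move has a median of -6.7 kcal/mol, and eight of ten lie between -8.1 kcal/mol and -5.5 kcal/mol: this step lies inside that span. Add the class's median to a barrier at B3LYP/def2-SVP: in eight of ten or more of these steps the sum lay within 1.4 kcal/mol of the barrier at B3LYP-D3(BJ)/def2-SVP; on a next step of the class allow for as much. On this step itself 43.1 kcal/mol with the median added gives 36.4 kcal/mol, 0.8 kcal/mol from the 37.2 kcal/mol at B3LYP-D3(BJ)/def2-SVP: within that allowance; taken as it is, the barrier at B3LYP/def2-SVP misses that at B3LYP-D3(BJ)/def2-SVP by 5.9 kcal/mol; this step is one of the 130 steps counted.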